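`COC(=O)[c:6]1o[cH:5][cH:7][cH:1]1.CCC[CH:8]=[O:2]`

The bonds I have to make are C6-C8 and C5-O2, and the step I am working on is `COC(=O)[c:6]1o[cH:5][cH:7][cH:1]1.CCC[CH:8]=[O:2]>>CCC[C@@H:8]1[C@:6]2(C(=O)OC)O[C@@H:5]([CH:7]=[CH:1]2)[O:2]1`. I go through the rest of the bonding. C8-O2 drops to a single bond. The starting ring has five atoms, and its oxygen is bonded to both C5 and C6. In that ring C6-C1 drops to a single bond, and so does C7-C5. C1-C7 rises to a double bond. C6 carries the ester group, and C8 carries the propyl chain. The step drawn here, read from left to right, is a hetero-Diels-Alder reaction of a diene with a heterodienophile.

Now I fix the structures. The saddle point and the minima on both sides were optimised at B3LYP-D3(BJ)/def2-SVP. Every other level I use is a single point on those geometries. At the saddle point the reacting atoms form a ring of six atoms, and the shape is exo.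

Three questions are open. How high is the barrier at each level? What reaction energy does each level give? How far does each barrier stand from the one at the geometry's own level?

Unless something else is named, an energy here is an electronic energy at B3LYP-D3(BJ)/def2-SVP in the gas phase and a barrier is counted from the separated molecules.

I start with the geometry's own level, where the calculation gives a 26.0 kcal/mol barrier at B3LYP-D3(BJ)/def2-SVP in the gas phase, in electronic energy, above the separated molecules. The first single point comes out at a 33.8 kcal/mol barrier at B3LYP/def2-SVP//B3LYP-D3(BJ)/def2-SVP in the gas phase, in electronic energy, above the separated molecules. I change the functional and find a 25.8 kcal/mol barrier at M06-2X/6-311+G(d,p)//B3LYP-D3(BJ)/def2-SVP in the gas phase, in electronic energy, above the separated molecules. The same functional with the other basis set yields a 27.1 kcal/mol barrier at M06-2X/def2-TZVP//B3LYP-D3(BJ)/def2-SVP in the gas phase, in electronic energy, above the separated molecules. The last functional brings a 28.1 kcal/mol barrier at ωB97X-D/6-311+G(d,p)//B3LYP-D3(BJ)/def2-SVP in the gas phase, in electronic energy, above the separated molecules.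

Now the reaction energies. I take the levels in the same order. The geometry's own level has a 10.1 kcal/mol reaction energy at B3LYP-D3(BJ)/def2-SVP in the gas phase, in electronic energy, between the separate, relaxed molecules of the two sides. Next I write down an 18.0 kcal/mol reaction energy at B3LYP/def2-SVP//B3LYP-D3(BJ)/def2-SVP in the gas phase, in electronic energy, between the separate, relaxed molecules of the two sides. Then comes a 5.2 kcal/mol reaction energy at M06-2X/6-311+G(d,p)//B3LYP-D3(BJ)/def2-SVP in the gas phase, in electronic energy, between the separate, relaxed molecules of the two sides. The other basis set yields a 6.5 kcal/mol reaction energy at M06-2X/def2-TZVP//B3LYP-D3(BJ)/def2-SVP in the gas phase, in electronic energy, between the separate, relaxed molecules of the two sides. The last entry is a 7.7 kcal/mol reaction energy at ωB97X-D/6-311+G(d,p)//B3LYP-D3(BJ)/def2-SVP in the gas phase, in electronic energy, between the separate, relaxed molecules of the two sides.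

That leaves the third question, and I walk through the barriers once again, one level at a time. For the first single point, from B3LYP-D3(BJ)/def2-SVP to B3LYP/def2-SVP//B3LYP-D3(BJ)/def2-SVP the barrier, counted from the separated molecules, rises by 7.8 kcal/mol; both barriers are in electronic energy in the gas phase. I turn to the next level: from B3LYP-D3(BJ)/def2-SVP to M06-2X/6-311+G(d,p)//B3LYP-D3(BJ)/def2-SVP the barrier, counted from the separated molecules, moves by 0.2 kcal/mol: the two values count as about the same; both barriers are in electronic energy in the gas phase. With the other basis set, from B3LYP-D3(BJ)/def2-SVP to M06-2X/def2-TZVP//B3LYP-D3(BJ)/def2-SVP the barrier, counted from the separated molecules, rises by 1.1 kcal/mol; both barriers are in electronic energy in the gas phase. For the last level, from B3LYP-D3(BJ)/def2-SVP to ωB97X-D/6-311+G(d,p)//B3LYP-D3(BJ)/def2-SVP the barrier, counted from the separated molecules, rises by 2.1 kcal/mol; both barriers are in electronic energy in the gas phase.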